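Student: When this ketone throws out carbon monoxide, what happens to the three carbon atoms on the way, and how high is the climb?

Tutor: Start with what is drawn. The reactant is `[H]/N=[CH:2]\[C:5](=[O:7])/[CH:4]=N/[H]`. C5 is the carbonyl carbon and carries O7. Its two carbon neighbours are C2 and C4, and each of them bears one hydrogen and is doubly bonded to an imine nitrogen that has a hydrogen of its own. The products are `[O+:7]#[C-:5]` and `[H]/N=[CH:2]\[CH:4]=N\[H]`. Reading one side against the other, C5-C2 breaks, C5-C4 breaks, and C4-C2 forms as a new bond between the two imine carbons. The reacting atoms C2, C4 and C5 make a ring of three atoms at the transition state.

A forecaster who saw only these structures reasoned as follows. The forecaster judged the two flanks of C5 to be close to mirror images of each other. It reasoned that the changing bonds should therefore move in unison, and that the whole event would pass through a single transition state with no hidden second phase. The forecaster thought the departure of carbon monoxide from an open-chain ketone would be costly, and that the conjugated diimine would give limited compensation. The forecaster assumed a roughly thermoneutral reaction, so the transition state should sit near the middle of the path.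

Now we walk the path itself, and two conventions come first. For the bonds, bond orders are Wiberg bond orders in the IAO basis and charges are IAO charges. For the energies, the level is B3LYP-D3(BJ)/def2-SVP in the gas phase and the energies are given in electronic energy, unless something else is named; a barrier is counted from the minimum at the reactant end of the path.

Look at the three-atom ring around the middle of the stretch and compare the two bonds from C5 with each other. There, 50% into the stretch of the path in which the bonds change, the electronic energy at B3LYP-D3(BJ)/def2-SVP in the gas phase stands at 77.2 kcal/mol above the minimum at the reactant end of the path; C4-C2 is 1.80 Å long (bond order 0.49), C5-C4 is 1.43 Å long (1.10), C5-C2 is 2.14 Å long (0.27). Where is the saddle point relative to this? In the calculation, the transition state lies at 52% of the stretch of the path in which the bonds change. Of the two bonds from C5, C5-C2 is further along than C5-C4 at the transition state. The same pair can be followed over the whole path: along the path C5-C2 changes before C5-C4.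

How high is the top? The path's own level yields a barrier in electronic energy above the minimum at the reactant end of the path at B3LYP-D3(BJ)/def2-SVP in the gas phase that comes to 77.6 kcal/mol. A single-point refinement on the same geometry returns a barrier in electronic energy above the minimum at the reactant end of the path at ωB97M-V/def2-TZVP//B3LYP-D3(BJ)/def2-SVP in the gas phase that comes to 75.3 kcal/mol.

Next, go to the product end and look at how carbon monoxide stands relative to the diimine, and at the bond between C2 and C4. Here, 99% into the stretch of the path in which the bonds change, the electronic energy at B3LYP-D3(BJ)/def2-SVP in the gas phase stands at 22.0 kcal/mol above the minimum at the reactant end of the path; C4-C2 is 1.49 Å long (bond order 1.01), C5-C4 is 2.26 Å long (0.11), C5-C2 is 2.73 Å long (0.01).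

That leaves the forecast to be settled, item by item. On the height, the blind forecast of 60.0 kcal/mol for the barrier in electronic energy above the minimum at the reactant end of the path at B3LYP-D3(BJ)/def2-SVP in the gas phase lies 17.6 kcal/mol under the calculated value. The blind forecast that the path would run in one stage holds: along the path the bonds change in one stage. As to the sequence, the forecast that the two bonds would change together along the path does not hold: along the path C4-C2 changes before C5-C4. Concerning the place of the saddle point: the forecast that the transition state would be central does not hold: judged by how far the bond changes have come, the transition state is early.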